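In the rearrangement `C[Si](C)(C)O[C:5]([CH2:9][O:2][CH:7]=[CH2:1])=[CH2:4]>>C[Si](C)(C)O[C:5](=[CH2:9])[CH2:4][CH2:1][CH:7]=[O:2]`, the bond that has to be made is C1-C4 and the bond that has to be broken is O2-C9. Start on the reactant side of the arrow. The reacting atoms run as an open chain, in the sequence C1, C7, O2, C9, C5, C4, and a trimethylsilyloxy group hangs on C5. C1 and C4 are the two methylene ends of this chain: C1 is double-bonded to C7, and C4 is double-bonded to C5. Between the two double bonds stand the ether oxygen O2 and the methylene carbon C9, so the chain carries a vinyl ether at one end and a silyl enol ether at the other. O2-C9 is the middle bond of the chain, and C1-C4 joins its two ends.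

The remaining bonds can be read off the product. C7-O2 rises to a double bond, and C7 becomes the carbon of an aldehyde group. C1-C7 drops to a single bond. C9-C5 rises to a double bond, and C5-C4 drops to a single bond. The trimethylsilyloxy group remains on C5, so the product is again a silyl enol ether, now with C9 as its methylene end. No atom enters or leaves, and no hydrogen moves: C1, C4 and C9 each hold two hydrogens on both sides of the arrow, and C7 holds one. All six bond changes belong to the same step, and at its saddle point the reacting atoms form a ring of six atoms, in the shape of a boat. What does it cost to reach that saddle point?

No structure was relaxed in a solvent: each number there rests on single points at the gas-phase geometries and is set against the gas phase; energies are electronic, at B3LYP-D3(BJ)/def2-SVP, the barrier counted from the minimum at the reactant end of the path; 0.5 kcal/mol or less counts as about the same. The calculation finds a barrier of 31.8 kcal/mol in the gas phase for this rearrangement. With the conductor-like model, acetonitrile lowers the barrier by 1.4 kcal/mol; toluene lowers it by 0.8 kcal/mol. With SMD, acetonitrile lowers the barrier by 1.2 kcal/mol; toluene lowers it by 0.9 kcal/mol. The conductor-like model and SMD lie within 0.5 kcal/mol of each other in the barrier, for each solvent. Charges are IAO charges. The labelled atoms are the methylene ends C1 and C4, the vinyl carbon C7, the ether oxygen O2, the methylene carbon C9 and the silyloxy-bearing carbon C5; at them C1-C4 forms, O2-C9 breaks, C7-O2 and C9-C5 rise to double bonds, and C1-C7 and C5-C4 drop to single bonds. The labelled atoms bear about as much charge, whatever its sign, at the transition state as at the reactant end of the path. Take 100 steps computed alike whose labelled atoms bear about as much charge, signs aside, at the transition state: acetonitrile in the conductor-like model lowers the barrier in 51 of them, leaves it about the same in 33 and raises it in 16; this step is among the 51 with the lower barrier; in SMD acetonitrile lowers this step's barrier.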